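Which groups sit on or next to the reacting atoms of `C[N+:2](=[CH2:9])[CH-:10]/[CH:4]=[C:1](/c1ccccn1)[CH3:8]>>C[N:2]([CH3:9])/[CH:10]=[CH:4]\[C:1](c1ccccn1)=[CH2:8]`? C8 is the carbon of a methyl group on C1, and it holds H8. C1 also carries a pyridine ring, joined through the ring carbon next to the ring nitrogen, and a double bond to C4. C9 is a methylene carbon, double-bonded to N2. N2 carries the formal positive charge, a methyl group and C10, and C10 carries the formal negative charge.

The step drawn here, read from left to right, is a [1,6] shift of hydrogen from a methyl group, cis to the dipole on the far carbon of the vinyl group, to the methylene end of a vinyl azomethine ylide, giving an N-methyl-1-aminodiene.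

Which bonds change? H8-C8 breaks and H8-C9 forms. C8-C1 rises to a double bond, C1-C4 drops to a single bond, C4-C10 rises to a double bond, and N2-C9 drops to a single bond.

What is new in the product? N2 is a neutral amine nitrogen with a second methyl group, made up of C9 and the former H8. C1 now bears C8 as a methylene end, and C10 is a neutral vinyl carbon on N2.

Both barriers count from the reactant at its lowest located minimum, at B3LYP-D3(BJ)/def2-SVP in the gas phase, with geometries and harmonic frequencies of that level; in this class one molecule passes through the saddle point. No vibration is ever at rest; what all of them keep at absolute zero is the zero-point energy, and its change enters the barrier. A barrier of 7.2 kcal/mol with zero-point energy stands beside this step's electronic barrier of 9.3 kcal/mol: the correction is -2.1 kcal/mol. The median of the corrections over 127 counted steps of this class is -1.6 kcal/mol; between -2.1 kcal/mol and -1.2 kcal/mol lie four of five; the step told here lies at the lower end of that range. With only the electronic barrier of a further step in hand: take off 1.6 kcal/mol, keep 0.5 kcal/mol as margin; at least four of five counted steps lay inside. What the median correction gives here, 7.7 kcal/mol, misses the computed 7.2 kcal/mol by 0.5 kcal/mol: inside the margin.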